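A: The forecaster saw the structures of this step, `C[CH2:8][C@H:1](C)[C:5](C)(C)[O:9]N>>C[CH2:8][C:5](C)(C)[C@H:1](C)[O:9]N`, along with the bonds that change, the level and the medium. Every computed number stayed hidden from it.

B: What can anyone read off those structures?

A: C1 carries a hydrogen, a methyl group, C5 and the ethyl group through C8. C5 carries two methyl groups and O9, and O9 carries the amino group. In the product the ethyl group stands on C5 and O9 stands on C1. So C1-C8 breaks and C5-O9 breaks, while C5-C8 forms and C1-O9 forms. The two groups trade places across the two carbons.

B: What did the forecaster make of the cost of that exchange?

A: The forecaster reasoned that two sigma bonds would be partly broken at once with little compensating stabilization. It reasoned that the saturated skeleton would offer no pi system to spread the electrons. The forecaster argued that an alkyl group should bridge poorly through a carbon with no lone pair, and that the ethyl migration would carry the main cost.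

B: And the look of the saddle point?

A: The forecaster pictured a bridged arrangement of four centres, with each migrating atom bound to both carbons. Both groups should stand near midway, so the forecaster judged the transition state to be central. The breaking C1-C8 should be stretched well beyond a normal single bond. The forming C1-O9 should lie partway between a bonding distance and a nonbonded contact.

B: How high is the climb?

A: A word on convention: energies are given in electronic energy at B3LYP-D3(BJ)/def2-SVP in the gas phase, unless something else is named, and a barrier is counted from the minimum at the reactant end of the path. The calculation gives a 91.3 kcal/mol barrier in electronic energy above the minimum at the reactant end of the path at B3LYP-D3(BJ)/def2-SVP in the gas phase. The blind forecast of 55.0 kcal/mol for the barrier in electronic energy above the minimum at the reactant end of the path at B3LYP-D3(BJ)/def2-SVP in the gas phase came out 36.3 kcal/mol too low.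

B: And across the step as a whole?

A: The computed figure is a reaction energy in electronic energy between the minima at the two ends of the path at B3LYP-D3(BJ)/def2-SVP in the gas phase that comes to 1.8 kcal/mol. The saddle point carries a single imaginary frequency of 811i cm-1, and the path runs in one stage.

B: Where does C1-C8 stand?

A: The optimised structures have C1-C8 at 1.55 Å at the reactant end of the path and C1-C8 at 2.19 Å at the transition state. The forecast of 2.10 Å for C1-C8 came out 0.09 Å too short, which counts as a hit.

B: And C1-O9?

A: Here the path has C1-O9 at 2.17 Å and C1-O9 at 1.43 Å at the product end of the path. The blind forecast of 1.95 Å for C1-O9 at the transition state came out 0.22 Å too short.

B: The remaining pair?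

A: The transition state has C5-C8 at 2.29 Å and C5-O9 at 2.32 Å. The two ends of the path contribute C5-C8 at 1.56 Å at the product end of the path and C5-O9 at 1.45 Å at the reactant end of the path. The reacting atoms form a ring of four atoms at the transition state.

B: What do the electrons show on the two atoms that move?

A: Bond orders are Wiberg bond orders in the IAO basis and charges are IAO charges. The reactant end has O9 with a charge of -0.35 e at the reactant end of the path and C8 with a charge of -0.23 e. The transition state has O9 with a charge of -0.58 e at the transition state and C8 with a charge of -0.33 e.

B: How far has each bond come?

A: C1-C8 has covered 68% of the way to its product bond order, and C5-O9 has covered 86% of the way to its product bond order. On the forming side, C5-C8 has covered 29% of the way to its product bond order, and C1-O9 has covered 20% of the way to its product bond order.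

B: And the sequence along the path?

A: Along the path C5-O9 changes before C1-O9, and along the path C1-O9 lags behind C1-C8. On average the four forming and breaking bonds stand at 51% of their change in bond order at the transition state. The blind forecast that the transition state would be central holds: the transition state is central. On the same geometries the more reliable ωB97M-V/def2-TZVP gives this step a barrier of 99.3 kcal/mol.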